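In the diene `[CH2:1]=[CH:2][C:5](=[CH2:4])Cl` the four reacting carbons run C1, C2, C5, C4; the two ends C1 and C4 are methylene groups, C2 carries a hydrogen and C5 carries a chlorine. In the partner `O=C1C=CC(=O)[C:8](Cl)=[CH:7]1` the reacting double bond C8-C7 lies in a six-membered ring, and each of its carbons is joined to a carbonyl carbon; C8 bears a chlorine, C7 a hydrogen. The drawn product `O=C1C=CC(=O)[C@:8]2(Cl)[CH2:1][CH:2]=[C:5](Cl)[CH2:4][C@H:7]12` has the new bonds C1-C8 and C4-C7, so a second six-membered ring is fused onto the quinone ring. In the same step C1-C2, C5-C4 and C8-C7 each drop to a single bond, while C2-C5 rises to a double bond. C8 ends with four non-hydrogen neighbours. The six reacting atoms form a ring at the transition state, and the path treated is the exo one.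

The forecaster reasoned that the two carbonyl groups next to the reacting double bond should make the addition easy. It reasoned that the chlorine on C8 would push the barrier up somewhat, and that the exo approach would add a little on top. For the reaction energy, the forecaster reasoned that two pi bonds would be traded for two sigma bonds, and it thought that the lost conjugation of the quinone and the new quaternary centre would take back a part of the release.

For the numbers, energies are given in electronic energy at ωB97M-V/def2-TZVP//B3LYP-D3(BJ)/def2-SVP in the gas phase, unless something else is named, and a barrier is counted from the separated molecules. The saddle point stands at a 17.7 kcal/mol barrier in electronic energy above the separated molecules at ωB97M-V/def2-TZVP//B3LYP-D3(BJ)/def2-SVP in the gas phase. On the height of this step, the blind forecast of 18.0 kcal/mol for the barrier in electronic energy above the separated molecules at ωB97M-V/def2-TZVP//B3LYP-D3(BJ)/def2-SVP in the gas phase came out 0.3 kcal/mol too high, which counts as a hit. The product side lies at a reaction energy of -46.3 kcal/mol in electronic energy between the separate, relaxed molecules of the two sides at ωB97M-V/def2-TZVP//B3LYP-D3(BJ)/def2-SVP in the gas phase. The blind forecast of -30.0 kcal/mol for the reaction energy in electronic energy between the separate, relaxed molecules of the two sides at ωB97M-V/def2-TZVP//B3LYP-D3(BJ)/def2-SVP in the gas phase came out 16.3 kcal/mol too high.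

One saddle point carries several barrier values once the level is varied: with the saddle point and the minima on both sides kept as optimised at B3LYP-D3(BJ)/def2-SVP, the barrier in electronic energy above the separated molecules in the gas phase comes to 11.2 kcal/mol at B3LYP-D3(BJ)/def2-SVP, 14.8 kcal/mol at B3LYP-D3(BJ)/def2-TZVP, 11.9 kcal/mol at PBE0-D3(BJ)/def2-TZVP and 17.7 kcal/mol at ωB97M-V/def2-TZVP. Against the geometry's own level, in electronic energy in the gas phase, the change from B3LYP-D3(BJ)/def2-SVP to B3LYP-D3(BJ)/def2-TZVP//B3LYP-D3(BJ)/def2-SVP raises the barrier, counted from the separated molecules, by 3.6 kcal/mol. With the other functional, in electronic energy in the gas phase, the change from B3LYP-D3(BJ)/def2-SVP to PBE0-D3(BJ)/def2-TZVP//B3LYP-D3(BJ)/def2-SVP moves the barrier, counted from the separated molecules, by 0.7 kcal/mol, which counts as about the same.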